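`O[CH:7]([OH:4])[CH2:5]C[N:3]=[O:8]`

Bonds to begin with. C5-N3 forms and O8-H4 forms. C7-C5 breaks and O4-H4 breaks. That makes two bonds made and two bonds lost in the same step.

I start from `O[CH:7]([OH:4])[CH2:5]C[N:3]=[O:8]`. C7 carries two hydroxyl groups, and one of them is O4 with H4 on it. C5 is the methylene group next to C7. One carbon further along the chain sits the nitroso group, N3 doubly bonded to O8.

Now I move the atoms. H4 leaves O4 and goes to O8. C7-O4 rises to a double bond. C7 lets go of C5, so C7 departs with its two oxygens as `O=CO`. C5 turns to N3. C5 and N3 are already bridged by one carbon, so a ring of three atoms closes. N3-O8 drops to a single bond. The second product is `ON1CC1`, with the hydroxyl group on nitrogen.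

At the saddle point the reacting atoms form a ring of six atoms. I trace it: C7, O4, H4, O8, N3, C5, and back to C7.

I need an energy now, and a convention with it: what follows is electronic energy at B3LYP-D3(BJ)/def2-SVP in the gas phase wherever nothing else is named, with each barrier counted from the minimum at the reactant end of the path.

The saddle point and the minima on both sides were optimised at B3LYP-D3(BJ)/def2-SVP. Every other level is a single point on those geometries. How much does the barrier move when the level changes? And which way?

Shifts come ahead of barriers. I keep the basis set and take away the dispersion term: in electronic energy in the gas phase, the change from B3LYP-D3(BJ)/def2-SVP to B3LYP/def2-SVP//B3LYP-D3(BJ)/def2-SVP moves the barrier, counted from the minimum at the reactant end of the path, by 0.5 kcal/mol, which counts as about the same.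

Then I go on to the third level: in electronic energy in the gas phase, the change from B3LYP-D3(BJ)/def2-SVP to ωB97M-V/def2-TZVP//B3LYP-D3(BJ)/def2-SVP raises the barrier, counted from the minimum at the reactant end of the path, by 6.9 kcal/mol.

How high is the barrier itself at each level? I take them in the same order: on the geometries optimised at B3LYP-D3(BJ)/def2-SVP, the saddle point's and those of the minima on both sides, the barrier in electronic energy above the minimum at the reactant end of the path in the gas phase comes to 46.7 kcal/mol at B3LYP-D3(BJ)/def2-SVP, 47.1 kcal/mol at B3LYP/def2-SVP and 53.6 kcal/mol at ωB97M-V/def2-TZVP.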